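Six atoms make up the ring in which the bonds change, and the labels in `C[C:8](=[NH:3])[O:4][CH2:5]/[CH:7]=[CH:1]/c1cc(F)cc(F)c1>>C[C:8]([NH:3][C@@H:1](c1cc(F)cc(F)c1)[CH:7]=[CH2:5])=[O:4]` mark them: N3, C8, O4, C5, C7 and C1. On the left, N3 is double-bonded to C8, and C8 carries a methyl group and O4. O4 is bonded to the methylene carbon C5, C5 is joined to C7, and C7 is double-bonded to C1, which carries the difluorophenyl ring. N3 and C1 are the two atoms that close the ring. Reading across the arrow, N3-C1 forms and O4-C5 breaks. C8-O4 rises to a double bond, and so does C5-C7. N3-C8 drops to a single bond, and so does C7-C1. In the product, C1 carries four different groups: a hydrogen, the aryl ring, N3 and C7.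

As drawn, from left to right, this step is a [3,3]-sigmatropic rearrangement of an allylic imidate to an amide (the Overman type).

At the saddle point, the optimised structure has these six atoms in a chair. How high does that saddle point stand above the starting material? How much does the figure change when the same structures are given to another method? And where does the path end?

The setting, unless another is named: electronic energy, ωB97M-V/def2-TZVP//B3LYP-D3(BJ)/def2-SVP, the gas phase, with a barrier measured from the reactant at its lowest located minimum. The climb to the chair comes out as a barrier that comes to 42.1 kcal/mol in electronic energy above the reactant at its lowest located minimum at ωB97M-V/def2-TZVP//B3LYP-D3(BJ)/def2-SVP in the gas phase.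

Now the structures stay fixed and the energy method changes. On the geometries optimised at B3LYP-D3(BJ)/def2-SVP, the saddle point's and those of the minima on both sides, the barrier in electronic energy above the reactant at its lowest located minimum in the gas phase comes to 37.8 kcal/mol at B3LYP-D3(BJ)/def2-SVP, 44.8 kcal/mol at M06-2X/def2-TZVP, 44.3 kcal/mol at ωB97X-D/def2-SVP and 42.1 kcal/mol at ωB97M-V/def2-TZVP. Each method can also be set against the one that produced the geometries. Going from B3LYP-D3(BJ)/def2-SVP to M06-2X/def2-TZVP//B3LYP-D3(BJ)/def2-SVP, in electronic energy in the gas phase, raises the barrier, counted from the reactant at its lowest located minimum, by 7.0 kcal/mol. In the same way, going from B3LYP-D3(BJ)/def2-SVP to ωB97X-D/def2-SVP//B3LYP-D3(BJ)/def2-SVP, in electronic energy in the gas phase, raises the barrier, counted from the reactant at its lowest located minimum, by 6.5 kcal/mol.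

That leaves the far end of the path, the amide `C=C[C@@H](NC(C)=O)c1cc(F)cc(F)c1`. The step has a -11.3 kcal/mol reaction energy in electronic energy between the minima at the two ends of the path at B3LYP-D3(BJ)/def2-SVP in the gas phase. The step shows a -10.5 kcal/mol reaction energy in electronic energy between the minima at the two ends of the path at ωB97M-V/def2-TZVP//B3LYP-D3(BJ)/def2-SVP in the gas phase.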